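What is the barrier of the step `O=C1CC/[N+:5](=[CH:2]\C2CC2)[N-:7]1.[CH2:3]=[O:1]>>O=C1CC[N:5]2[C@H:2](C3CC3)[CH2:3][O:1][N:7]12`, given that one saddle point can be quoted as several different numbers?

Two bonds have to form: C2-C3 and N7-O1. C2-N5 drops to a single bond, and C3-O1 drops to a single bond. In the first reactant, N5 carries the positive formal charge, N7 carries the negative one, and the cyclopropyl group stands on C2. C2 and N7 are both bonded to N5, so the two new bonds close a ring through C3 and O1. The formal charges are gone from the product. The step drawn here, read from left to right, is a 1,3-dipolar cycloaddition of an azomethine imine to a carbonyl group. This way round is one of two ways in which these two partners could add; calculation alone does not settle which way such partners take in an experiment.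

How high is the saddle point between these structures? Which kind of energy is being quoted, and from which starting point is the count made?

The setting, unless another is named: electronic energy, ωB97M-V/def2-TZVP//B3LYP-D3(BJ)/def2-SVP, the gas phase, with a barrier measured from the separated molecules. The calculation gives the step a 15.9 kcal/mol barrier at ωB97M-V/def2-TZVP//B3LYP-D3(BJ)/def2-SVP in the gas phase, in electronic energy, above the separated molecules.

Now the kinds of energy, taken one at a time, with the separated molecules kept as the zero. Next in line, the saddle point carries an 18.7 kcal/mol barrier at ωB97M-V/def2-TZVP//B3LYP-D3(BJ)/def2-SVP in the gas phase, in electronic energy with zero-point energy, above the separated molecules. Enthalpy is the following kind, and here the step has a 17.3 kcal/mol barrier at ωB97M-V/def2-TZVP//B3LYP-D3(BJ)/def2-SVP in the gas phase, in enthalpy, above the separated molecules. Free energy comes after that, in its plain harmonic form, with a 31.0 kcal/mol barrier at ωB97M-V/def2-TZVP//B3LYP-D3(BJ)/def2-SVP in the gas phase, in free energy (harmonic, 1 atm), above the separated molecules.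

The treatment of low modes after Grimme gives each vibration an entropy between that of a harmonic oscillator and that of a free rotor, closer to the rotor the softer the vibration, while zero-point energy and enthalpy stay harmonic. With this treatment the step has a 30.8 kcal/mol barrier at ωB97M-V/def2-TZVP//B3LYP-D3(BJ)/def2-SVP in the gas phase, in free energy (low modes after Grimme, 1 atm), above the separated molecules.

The standard state remains. In the harmonic treatment, the other standard state gives a 29.1 kcal/mol barrier at ωB97M-V/def2-TZVP//B3LYP-D3(BJ)/def2-SVP in the gas phase, in free energy (harmonic, 1 M), above the separated molecules. In the treatment after Grimme, it gives a 28.9 kcal/mol barrier at ωB97M-V/def2-TZVP//B3LYP-D3(BJ)/def2-SVP in the gas phase, in free energy (low modes after Grimme, 1 M), above the separated molecules.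

From where is the barrier counted? The two partners can start as separated molecules or as the complex that they form. Counted from the complex, the step has a 26.0 kcal/mol barrier at ωB97M-V/def2-TZVP//B3LYP-D3(BJ)/def2-SVP in the gas phase, in electronic energy, above the complex of the two partners. The same starting point in free energy gives a 29.1 kcal/mol barrier at ωB97M-V/def2-TZVP//B3LYP-D3(BJ)/def2-SVP in the gas phase, in free energy (harmonic, 1 M), above the complex of the two partners.

The two zeros can also be compared directly. Counted from the complex of the two partners the barrier in electronic energy at B3LYP-D3(BJ)/def2-SVP in the gas phase is 11.9 kcal/mol higher than counted from the separated molecules. The depth of the complex is no sharp number here: in a double-zeta basis close partners borrow each other's basis functions, and that lowers both the complex and the transition state by a few kcal/mol against the separated molecules.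

Where does the step lead? The calculation finds a reaction energy of 14.2 kcal/mol at ωB97M-V/def2-TZVP//B3LYP-D3(BJ)/def2-SVP in the gas phase, in electronic energy, between the minima at the two ends of the path. The geometry method finds a reaction energy of 21.3 kcal/mol at B3LYP-D3(BJ)/def2-SVP in the gas phase, in electronic energy, between the minima at the two ends of the path.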